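Start with what sits on the ring in `C[C@@H:6]1[CH:5]=[C:3](Oc2ccccc2)[CH2:8][C:9](=O)[O:4]1`. This is a six-membered lactone. C6 carries a methyl group, a hydrogen and the ring oxygen O4. C5 and C3 share the ring double bond, and C3 also carries the phenoxy group. C8 is a plain methylene between C3 and the carbonyl carbon C9, and C9 is bonded to O4. Read as a chemist would, the C9 unit with its two oxygens is carbon dioxide in the making.

The reaction as drawn is `C[C@@H:6]1[CH:5]=[C:3](Oc2ccccc2)[CH2:8][C:9](=O)[O:4]1>>C/[CH:6]=[CH:5]\[C:3](Oc1ccccc1)=[CH2:8].O=[C:9]=[O:4]`. C8-C9 breaks and C6-O4 breaks. C3-C5 drops to a single bond, C8-C3 rises to a double bond, C5-C6 rises to a double bond, and O4-C9 gains double-bond character. What stays behind is a diene with the phenoxy group on C3 and the methyl group on C6.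

The fork lies in the alkene built on C5-C6. The two paths change the same bonds and part ways only in the geometry of that alkene. The E-alkene path ends in `C=C(/C=C/C)Oc1ccccc1`, the Z-alkene path ends in `C=C(/C=C\C)Oc1ccccc1`, and each gives off `O=C=O`.

The forecaster reasoned that the two paths would differ only in where the methyl group on C6 would end up. On the E-alkene path that methyl should stay on the outward side of the forming diene. On the Z-alkene path it would have to take the inward position, against the hydrogen on C8 and close to C3. The forecaster expected that this inward methyl would carry a penalty at the transition state. The forecaster reasoned that the gap would come down to that penalty alone, and it guessed a figure for it. The forecaster expected that the E-alkene path would have the lower barrier.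

The level is ωB97M-V/def2-TZVP//B3LYP-D3(BJ)/def2-SVP in the gas phase and the energies are given in electronic energy, unless something else is named; a barrier is counted from the reactant at its lowest located minimum. The blind forecast that the E-alkene path would have the lower barrier holds: the barrier in electronic energy above the reactant at its lowest located minimum at ωB97M-V/def2-TZVP//B3LYP-D3(BJ)/def2-SVP in the gas phase on the Z-alkene path, 42.1 kcal/mol, is higher than that on the E-alkene path, 33.4 kcal/mol. As for the size of the gap, the blind forecast of 3.0 kcal/mol for the gap by which the E-alkene path would lie below the other, both barriers taken in electronic energy above the reactant at its lowest located minimum at ωB97M-V/def2-TZVP//B3LYP-D3(BJ)/def2-SVP in the gas phase, came out 5.7 kcal/mol too small.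

The E-alkene path is favoured over the Z-alkene path, of the paths computed, and the barrier in electronic energy above the reactant at its lowest located minimum at ωB97M-V/def2-TZVP//B3LYP-D3(BJ)/def2-SVP in the gas phase of the Z-alkene path lies 8.7 kcal/mol above that of the E-alkene path. Next comes a second set of barriers, where the barrier in electronic energy above the reactant at its lowest located minimum at B3LYP-D3(BJ)/def2-SVP in the gas phase on the Z-alkene path, 35.5 kcal/mol, is higher than that on the E-alkene path, 27.8 kcal/mol. Then the two product sides, where the reaction energy in electronic energy between the separate, relaxed molecules of the two sides at ωB97M-V/def2-TZVP//B3LYP-D3(BJ)/def2-SVP in the gas phase on the Z-alkene path, 5.8 kcal/mol, is higher than that on the E-alkene path, 2.7 kcal/mol.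

Now back to the transition states themselves, where the two breaking bonds can be followed. By bond order is meant the Wiberg bond order in the IAO basis, at B3LYP-D3(BJ)/def2-SVP. The optimised structure on the E-alkene path has lengths of 1.66 Å for C8-C9 and 2.20 Å for C6-O4 at the E-alkene transition state, and C6-O4 is further along than C8-C9 at the E-alkene transition state. The Z-alkene path comes to lengths of 1.68 Å for C8-C9 and 2.27 Å for C6-O4 at the Z-alkene transition state, and C6-O4 is further along than C8-C9 at the Z-alkene transition state. The transition state is central in both paths. The two paths are about the same in the C8-C9 distance, the mean share of their change in bond order that the two breaking bonds have made and the synchronicity, all at the transition state. For the carbon-oxygen bond on C6, C6-O4 at the E-alkene transition state, 2.20 Å, is shorter than that bond at the Z-alkene transition state, 2.27 Å.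

And how does that distance at the transition state go with the barrier?

In this pair the lower barrier in electronic energy above the reactant at its lowest located minimum at ωB97M-V/def2-TZVP//B3LYP-D3(BJ)/def2-SVP in the gas phase goes with the shorter C6-O4 distance at the transition state.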